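Student: If a paper quotes a barrier for this cycloaddition, how high is that barrier at each of the levels used?

Tutor: Let us begin with the two molecules as drawn. The first is `CC(=O)[C:3]#[N+:5][O-:7]`. Its reacting atoms are the chain C3, N5 and O7. C3 carries an acetyl group and is triply bonded to N5, N5 bears a formal positive charge, and the terminal O7 bears a formal negative charge. The second is `C[C:9]#[C:6]CO`, an alkyne. C9 carries a methyl group, and C6 carries a hydroxymethyl group.

The product is `CC(=O)[c:3]1[n:5][o:7][c:6](CO)[c:9]1C`. The bond C3-C9 forms, and the bond O7-C6 forms, so a ring closes. In that drawn ring the acetyl group on C3 and the methyl group on C9 stand on neighbouring carbons, and the hydroxymethyl group stands on C6, the carbon next to O7. The triple bonds drawn in the starting molecules are gone in the product, and the formal charges on N5 and O7 are gone as well. At the saddle point the reacting atoms form a ring of five atoms: C3, N5, O7, C6 and C9.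

Now to what the structures leave open. How high is the barrier at the level where the geometries were found? What do the other levels give for the same step? How much energy separates the two sides?

A convention comes before any energy: the level is B3LYP-D3(BJ)/def2-SVP in the gas phase and the energies are given in electronic energy, unless something else is named; a barrier is counted from the separated molecules. The saddle point and the minima on both sides were optimised there, and every other level is a single point on those geometries.

For the climb to the saddle point, with the saddle point and the minima on both sides kept as optimised at B3LYP-D3(BJ)/def2-SVP, the barrier in electronic energy above the separated molecules in the gas phase comes to 6.1 kcal/mol at B3LYP-D3(BJ)/def2-SVP, 11.1 kcal/mol at B3LYP/6-31G(d), 12.0 kcal/mol at ωB97M-V/def2-TZVP and 14.4 kcal/mol at ωB97X-D/def2-TZVP.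

The reaction energies deserve a paragraph of their own. The geometry's own level yields a -84.2 kcal/mol reaction energy in electronic energy between the separate, relaxed molecules of the two sides at B3LYP-D3(BJ)/def2-SVP in the gas phase. Beside it stands a -80.1 kcal/mol reaction energy in electronic energy between the separate, relaxed molecules of the two sides at B3LYP/6-31G(d)//B3LYP-D3(BJ)/def2-SVP in the gas phase. Next comes a -87.0 kcal/mol reaction energy in electronic energy between the separate, relaxed molecules of the two sides at ωB97M-V/def2-TZVP//B3LYP-D3(BJ)/def2-SVP in the gas phase. The fourth value is a -83.1 kcal/mol reaction energy in electronic energy between the separate, relaxed molecules of the two sides at ωB97X-D/def2-TZVP//B3LYP-D3(BJ)/def2-SVP in the gas phase.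

What remains are the shifts of the barrier, in the same order of levels. To start, set against B3LYP-D3(BJ)/def2-SVP, B3LYP/6-31G(d)//B3LYP-D3(BJ)/def2-SVP raises the barrier, counted from the separated molecules, by 5.0 kcal/mol, both in electronic energy in the gas phase. Then, set against B3LYP-D3(BJ)/def2-SVP, ωB97M-V/def2-TZVP//B3LYP-D3(BJ)/def2-SVP raises the barrier, counted from the separated molecules, by 5.8 kcal/mol, both in electronic energy in the gas phase. Finally, set against B3LYP-D3(BJ)/def2-SVP, ωB97X-D/def2-TZVP//B3LYP-D3(BJ)/def2-SVP raises the barrier, counted from the separated molecules, by 8.3 kcal/mol, both in electronic energy in the gas phase.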